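`Br/[CH:7]=[CH:4]/[CH:1]=[CH2:5].Brc1ccc(C[CH:2]=[O:8])cc1`

A bromine sits on C7, one end of the chain C7, C4, C1, C5 in `Br/[CH:7]=[CH:4]/[CH:1]=[CH2:5]`, and the far end C5 carries only hydrogens. In `Brc1ccc(C[CH:2]=[O:8])cc1` the aldehyde carbon C2 holds a methylene group with a bromophenyl ring on it, and O8 is bonded to C2 alone. The product is `Brc1ccc(C[C@@H:2]2[C@H:7](Br)[CH:4]=[CH:1][CH2:5][O:8]2)cc1`.

The step drawn here, read from left to right, is a hetero-Diels-Alder reaction of a diene with a heterodienophile.

What changes? Two bonds form, C7-C2 and C5-O8, and a ring of six atoms closes. C4-C1 rises to a double bond, while C7-C4, C1-C5 and C2-O8 each drop to a single bond. The path runs through an endo transition state.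

How hard should this be, judged from the structures alone? The forecaster reasoned that a carbonyl group was a poor partner without a catalyst. It expected the lone bromine to activate the diene only weakly. The forecaster expected a large frontier-orbital gap between the partners. The barrier should then lie above that of an ordinary all-carbon cycloaddition.

And the energy of the step? The forecaster reasoned that trading two pi bonds for two sigma bonds would pay. It expected the strong carbon-oxygen pi bond and the lost conjugation to shrink that gain.

How high does the barrier come out? One convention first: unless something else is named, barriers are counted from the separated molecules and given in electronic energy, in the gas phase, at ωB97M-V/def2-TZVP//B3LYP-D3(BJ)/def2-SVP. On that footing the calculation gives a barrier of 22.6 kcal/mol at ωB97M-V/def2-TZVP//B3LYP-D3(BJ)/def2-SVP in the gas phase, in electronic energy, above the separated molecules. The blind forecast of 31.0 kcal/mol for the barrier in electronic energy above the separated molecules at ωB97M-V/def2-TZVP//B3LYP-D3(BJ)/def2-SVP in the gas phase was 8.4 kcal/mol too high.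

From where is it counted? The partners also form a complex, a minimum at the reactant end of the path. Counting from that second zero yields a barrier of 28.4 kcal/mol at ωB97M-V/def2-TZVP//B3LYP-D3(BJ)/def2-SVP in the gas phase, in electronic energy, above the complex of the two partners.

How far apart do the two zeros lie? Counted from the complex of the two partners the barrier in electronic energy at B3LYP-D3(BJ)/def2-SVP in the gas phase is 8.0 kcal/mol higher than counted from the separated molecules. Keep basis-set superposition in mind: with a double-zeta basis, partners that sit close use each other's basis functions, so the complex and the saddle point both come out a few kcal/mol too low relative to the separated molecules.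

What do other levels make of the same geometries? The barrier in electronic energy above the separated molecules in the gas phase, always with the saddle point and the minima on both sides as optimised at B3LYP-D3(BJ)/def2-SVP, comes to 15.9 kcal/mol at B3LYP-D3(BJ)/def2-SVP, 15.1 kcal/mol at B3LYP-D3(BJ)/6-31G(d), 22.9 kcal/mol at M06-2X/def2-TZVP and 22.6 kcal/mol at ωB97M-V/def2-TZVP.

How far does each move from the geometry's own level? From B3LYP-D3(BJ)/def2-SVP to B3LYP-D3(BJ)/6-31G(d)//B3LYP-D3(BJ)/def2-SVP the barrier, counted from the separated molecules, moves by 0.8 kcal/mol: the two values count as about the same; both barriers are in electronic energy in the gas phase. From B3LYP-D3(BJ)/def2-SVP to M06-2X/def2-TZVP//B3LYP-D3(BJ)/def2-SVP the barrier, counted from the separated molecules, rises by 7.0 kcal/mol; both barriers are in electronic energy in the gas phase.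

And a continuum medium around the molecules? The barrier, counted from the separated molecules, rises by 1.8 kcal/mol on the way from the gas phase into a conductor-like polarizable continuum model of toluene, at B3LYP-D3(BJ)/def2-SVP, in electronic energy. The barrier, counted from the separated molecules, rises by 2.1 kcal/mol on the way from the gas phase into the SMD (solvation model based on density) continuum model of toluene, at B3LYP-D3(BJ)/def2-SVP, in electronic energy.

The other solvent comes next. The barrier, counted from the separated molecules, rises by 3.4 kcal/mol on the way from the gas phase into a conductor-like polarizable continuum model of acetonitrile, at B3LYP-D3(BJ)/def2-SVP, in electronic energy. The barrier, counted from the separated molecules, rises by 3.3 kcal/mol on the way from the gas phase into the SMD (solvation model based on density) continuum model of acetonitrile, at B3LYP-D3(BJ)/def2-SVP, in electronic energy.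

Where does the step lead? The step has a reaction energy of -17.6 kcal/mol at B3LYP-D3(BJ)/def2-SVP in the gas phase, in electronic energy, between the minima at the two ends of the path. It also has a reaction energy of -19.3 kcal/mol at ωB97M-V/def2-TZVP//B3LYP-D3(BJ)/def2-SVP in the gas phase, in electronic energy, between the minima at the two ends of the path. The calculation adds a reaction energy of -30.8 kcal/mol at ωB97M-V/def2-TZVP//B3LYP-D3(BJ)/def2-SVP in the gas phase, in electronic energy, between the separate, relaxed molecules of the two sides. The blind forecast of -17.0 kcal/mol for the reaction energy in electronic energy between the separate, relaxed molecules of the two sides at ωB97M-V/def2-TZVP//B3LYP-D3(BJ)/def2-SVP in the gas phase was 13.8 kcal/mol too high.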